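In the reactant `[H]/N=[CH:3]/[NH:5][C:2](=O)[NH2:6]`, C3 bears H3, a doubly bonded nitrogen and N5. N5 holds one hydrogen and links C3 to C2, a carbonyl carbon, and C2 also bears N6, an amino nitrogen that carries H6. H3 stands on C3 and H6 on N6, and between these two atoms lie N5 and C2. The reaction as drawn is `[H]/N=[CH:3]/[NH:5][C:2](=O)[NH2:6]>>[H][H].O=[C:2]=[NH:6].N=[C:3]=[NH:5]`. Three products appear: a hydrogen molecule made of H3 and H6, a fragment with C2 between the oxygen and N6, and a fragment with C3 between two nitrogens. Setting the two sides against each other, one bond forms and three break: H6-H3 forms, while C3-H3, N6-H6 and C2-N5 break. N5-C3 rises to a double bond, and N6-C2 rises to a double bond.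

At the saddle point of this step the reacting atoms form a ring of six atoms: H3, C3, N5, C2, N6 and H6. The saddle point and the minima on both sides were optimised at B3LYP-D3(BJ)/def2-SVP, and every other level is a single point on those geometries. Three such levels enter here: B3LYP/def2-SVP, M06-2X/def2-TZVP and ωB97M-V/def2-TZVP. How high does this saddle point stand above the minimum at the reactant end? How far does that number differ from level to level, and in which direction does each shift go?

What follows is electronic energy at B3LYP-D3(BJ)/def2-SVP in the gas phase wherever nothing else is named, with each barrier counted from the minimum at the reactant end of the path. The shifts come ahead of the barriers themselves, in the order of the levels just named. For the level that keeps the basis set, going from B3LYP-D3(BJ)/def2-SVP to B3LYP/def2-SVP//B3LYP-D3(BJ)/def2-SVP, in electronic energy in the gas phase, moves the barrier, counted from the minimum at the reactant end of the path, by 1.0 kcal/mol, which counts as about the same. Turning to the second level, going from B3LYP-D3(BJ)/def2-SVP to M06-2X/def2-TZVP//B3LYP-D3(BJ)/def2-SVP, in electronic energy in the gas phase, raises the barrier, counted from the minimum at the reactant end of the path, by 6.1 kcal/mol. For the third level, going from B3LYP-D3(BJ)/def2-SVP to ωB97M-V/def2-TZVP//B3LYP-D3(BJ)/def2-SVP, in electronic energy in the gas phase, raises the barrier, counted from the minimum at the reactant end of the path, by 6.2 kcal/mol.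

As for the barriers themselves, on the geometries optimised at B3LYP-D3(BJ)/def2-SVP, the saddle point's and those of the minima on both sides, the barrier in electronic energy above the minimum at the reactant end of the path in the gas phase comes to 86.5 kcal/mol at B3LYP-D3(BJ)/def2-SVP, 87.5 kcal/mol at B3LYP/def2-SVP, 92.6 kcal/mol at M06-2X/def2-TZVP and 92.7 kcal/mol at ωB97M-V/def2-TZVP.

The minima at the two ends of the path also define a reaction energy for the step at each of these levels. The calculation at the level of the optimisation assigns the step a reaction energy of 48.8 kcal/mol in electronic energy between the minima at the two ends of the path at B3LYP-D3(BJ)/def2-SVP in the gas phase. Next in the sequence comes a reaction energy of 47.8 kcal/mol in electronic energy between the minima at the two ends of the path at B3LYP/def2-SVP//B3LYP-D3(BJ)/def2-SVP in the gas phase. The two remaining levels assign the step a reaction energy of 46.8 kcal/mol in electronic energy between the minima at the two ends of the path at M06-2X/def2-TZVP//B3LYP-D3(BJ)/def2-SVP in the gas phase and a reaction energy of 47.8 kcal/mol in electronic energy between the minima at the two ends of the path at ωB97M-V/def2-TZVP//B3LYP-D3(BJ)/def2-SVP in the gas phase.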